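`C[C:9]#[N+:2][CH2-:1].C[C:8](C)=[N:3]C(F)(F)F`

One methyl group sits on C9, two methyl groups sit on C8, a trifluoromethyl group sits on N3, and C1 is a methylene end with two hydrogens, in the molecules on the left of `C[C:9]#[N+:2][CH2-:1].C[C:8](C)=[N:3]C(F)(F)F>>C[C:9]1=[N:2][CH2:1][N:3](C(F)(F)F)[C:8]1(C)C`.

The step drawn here, read from left to right, is a 1,3-dipolar cycloaddition of a nitrile ylide to an imine.

What does each side hold? The left side holds two molecules. The nitrile ylide is neutral as a whole, with a formal positive charge on N2 and a formal negative charge on C1. The imine carries no formal charge, and its double bond joins C8 to N3. The right side holds one molecule, with a five-membered ring and no formal charges. Its ring atoms, in order, are C9, N2, C1, N3 and C8.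

Which bonds are new? Two bonds form. C9-C8 is a new carbon-carbon bond between the methyl-bearing carbon of the ylide and the imine carbon. C1-N3 is a new carbon-nitrogen bond between the methylene end of the ylide and the imine nitrogen.

Which bonds are gone? As drawn, no bond breaks outright. C8-N3 drops to a single bond, and the triple bond at N2 stands as a double bond on the product side.

Everything here is at B3LYP-D3(BJ)/def2-SVP in the gas phase, the geometries and harmonic frequencies too; for both reaction energies the reactant side's energy is taken off the product side's: a difference between the separate, relaxed molecules of the two sides; in this class two molecules become one. This step's reaction energy: -65.0 kcal/mol in electronic energy, -59.2 kcal/mol with zero-point energy; the correction is +5.8 kcal/mol. Joining two molecules into one turns part of their free motion into vibrations; each vibration holds zero-point energy even at absolute zero, and the product side carries more of that energy. Taking every class together, over 22,029 computed steps in which two molecules become one, none larger than 28 non-hydrogen atoms, around a median of +4.5 kcal/mol, four in five of the corrections lie from +3.4 kcal/mol to +5.6 kcal/mol; a step of an unknown class can go by this: add 4.5 kcal/mol to its electronic reaction energy, give or take 1.1 kcal/mol. That count is mostly of cycloadditions, though, and a whole class of any kind can lie outside its margin. Within the class, over 45 counted steps, the correction has its median at +5.9 kcal/mol; +5.7 kcal/mol to +6.5 kcal/mol holds four of five; this step lies inside that range. Knowing the class sharpens the estimate: add 5.9 kcal/mol to the electronic reaction energy of a further step to reach the one with zero-point energy, margin 0.6 kcal/mol (how far that range reaches from its median); such a margin covers the correction alone and says nothing of how accurate either reaction energy is. Here the rule by the count of molecules yields -60.5 kcal/mol and the calculation -59.2 kcal/mol: a gap of 1.3 kcal/mol, outside that rule's margin of 1.1 kcal/mol. The class's rule, worked likewise: -65.0 kcal/mol plus 5.9 kcal/mol gives -59.1 kcal/mol, 0.1 kcal/mol from the computed -59.2 kcal/mol, inside the class's margin of 0.6 kcal/mol; of the two the class's rule lands nearer.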